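What has to happen to the bonds? Start with the labelled reactant `C1CC1[C@@H:8]([O:3][CH:5]=[CH2:1])[CH:7]=[CH2:6]` and the labelled product `C1CC1/[CH:8]=[CH:7]/[CH2:6][CH2:1][CH:5]=[O:3]`. C1-C6 forms between the two methylene ends. O3-C8 breaks at the carbon that carries the cyclopropyl ring. Around these two, four bonds change their order as drawn. C5-O3 rises to a double bond, and the aldehyde group of the product appears there. C8-C7 rises to a double bond next to the cyclopropyl ring. C1-C5 drops to a single bond, and C7-C6 drops to a single bond. The cyclopropyl ring itself is drawn the same on both sides of the arrow and takes no part in the list.

The six labelled atoms C1, C5, O3, C8, C7 and C6 make up a ring of six atoms at the transition state, and its shape is a chair.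

A drawing says nothing on timing or cost, so a sceptic has questions. Does the carbon-oxygen bond give way while the carbon-carbon bond closes, or does one of them run in front? Where on the path does the transition state lie? How high is the climb, and does that height depend on the method that is asked?

To speak of how much of a bond is there, a measure has to be fixed: the bond orders are of Wiberg's kind, in the IAO basis and the charges are IAO charges. Energies need a convention as well: barriers are counted from the minimum at the reactant end of the path; unless something else is named they are given in electronic energy, in the gas phase, at B3LYP-D3(BJ)/def2-SVP.

Now walk the path from the reactant end. The thing to look at is the pair of distances across the ring, one between the methylene ends and one between oxygen and its carbon, each with its bond order. In the calculation, at 23% of the stretch of the path in which the bonds change the electronic energy at B3LYP-D3(BJ)/def2-SVP in the gas phase is 19.6 kcal/mol above the minimum at the reactant end of the path, with C1-C6 at 2.62 Å (bond order 0.11), O3-C8 at 1.73 Å (0.64).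

What is there to check next? The same two contacts again, further toward the product end, along with the energy at that place. There, at 50% of that stretch the energy is 22.3 kcal/mol, with C1-C6 at 2.34 Å (bond order 0.37), O3-C8 at 2.06 Å (0.29).

Where between the ends of the path is the top? The computed path says that the transition state comes at 41% of the stretch of the path in which the bonds change.

How high is that top? The saddle point stands for a barrier of 23.2 kcal/mol in electronic energy above the minimum at the reactant end of the path at B3LYP-D3(BJ)/def2-SVP in the gas phase. A careful reader asks for a second opinion on the same geometry, and the second method returns a barrier of 29.5 kcal/mol in electronic energy above the minimum at the reactant end of the path at ωB97M-V/def2-TZVP//B3LYP-D3(BJ)/def2-SVP in the gas phase.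

That leaves the question of sequence for the two bonds across the ring, and on this the answer is that along the path C1-C6 lags behind O3-C8.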